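Two bonds have to break and none has to be made between separate atoms in `N#CC[C:4]1(CC#N)[N:2]=[N:1][C:6]2(CCCC2)[S:5]1>>N#CC[C:4](CC#N)=[S+:5][C-:6]1CCCC1.[N:2]#[N:1]`: C4-N2 and N1-C6. As drawn, from left to right, this step is a loss of dinitrogen from a 2,5-dihydro-1,3,4-thiadiazole to a reactive thiocarbonyl ylide, which goes on to a thiirane in the Barton-Kellogg olefination.

The reactant `N#CC[C:4]1(CC#N)[N:2]=[N:1][C:6]2(CCCC2)[S:5]1` is built on a five-membered ring of C4, N2, N1, C6 and S5. N2 and N1 are neighbours joined by a double bond, and each holds one ring carbon by a single bond: N2 holds C4 and N1 holds C6. S5 bridges the same two carbons, so each of them bears one nitrogen and the sulfur. C4 carries two cyanomethyl groups, each a methylene with a cyano group at its end, and it bears no hydrogen. C6 is a spiro atom: it is also a member of a cyclopentane ring, whose other four carbons are methylene groups.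

With C4-N2 and N1-C6 lost in the same step, the five-membered ring opens and the two nitrogens leave as dinitrogen, `[N:2]#[N:1]`, where N2-N1 rises to a triple bond. The other product is `N#CC[C:4](CC#N)=[S+:5][C-:6]1CCCC1`. In it, C4-S5 rises to a double bond and S5 bears a formal positive charge. C6, still in its cyclopentane ring, bears a formal negative charge. The two formal charges stand on neighbouring atoms, and the species is neutral overall, as the reactant is.

Both barriers are electronic energies in the gas phase, counted from the reactant at its lowest located minimum, on geometries from B3LYP-D3(BJ)/def2-SVP. 30.5 kcal/mol at B3LYP/def2-SVP, 30.9 kcal/mol at B3LYP-D3(BJ)/def2-SVP: this step's barrier moves by +0.4 kcal/mol between the two. In its class the 36 steps computed alike have a median move of -0.9 kcal/mol; eight of ten are found in the span from -2.2 kcal/mol to -0.3 kcal/mol: this step lies over the upper end of that span. The median move of the class, -0.9 kcal/mol, falls short of the allowance in size, so the allowance weighs more; the class's median added to the barrier at B3LYP/def2-SVP estimates the barrier at B3LYP-D3(BJ)/def2-SVP for a next step computed alike, 1.3 kcal/mol being the allowance: for eight of ten or more of the counted steps the allowance was enough. The bare distance between this step's two barriers is 0.4 kcal/mol; the sum comes to 29.6 kcal/mol with the median, 1.3 kcal/mol away: within the allowance; here the barrier at B3LYP/def2-SVP taken as it is lies nearer than the sum; that allowance is the span's longer side from the median: a step can lie beyond the end nearer the median and within the allowance. This step belongs to the 36 steps counted.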